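Which groups sit on the reacting atoms? The reaction as drawn is `COCc1ccc(-[c:1]2[n:6][s:8][c:9](=O)[o:3]2)cc1>>COCc1ccc([C:1]#[N+:6][S-:8])cc1.O=[C:9]=[O:3]`.

As drawn, from left to right, this step is a loss of carbon dioxide from a 1,3,4-oxathiazol-2-one to a nitrile sulfide.

C1 carries an aryl group: a benzene ring with a methoxymethyl group in the para position. C9 carries a carbonyl oxygen, which bears no label. N6, S8 and O3 carry no substituent.

What is the molecule on the left? It is a single neutral molecule with two rings, a benzene ring and a five-membered heterocycle, linked by a single bond. Within the heterocycle, C1 is bonded to N6 and O3, N6 to S8, and S8 to C9, and C9 closes the ring through O3.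

What stands on the right? There are two molecules. One is the nitrile sulfide `COCc1ccc([C:1]#[N+:6][S-:8])cc1`, an open chain in which C1 is joined to N6 by a triple bond and N6 is joined to S8 at the end of the chain. N6 has a formal positive charge and S8 a formal negative charge, and the molecule as a whole is neutral. The other is carbon dioxide `O=[C:9]=[O:3]`, in which C9 has a double bond to O3 and a double bond to the carbonyl oxygen.

Which bonds are gone, and which are new? Two bonds break: C1-O3 and S8-C9. The heterocycle is cut at these two places, and that gives the two molecules. No bond joins a pair of atoms that stand apart on the left. C9-O3 rises to a double bond. C1-N6 is drawn as a triple bond on the right.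

The energies are electronic, in the gas phase; reaction energies are differences between the separate, relaxed molecules of the two sides; both levels are run on one set of geometries, from B3LYP-D3(BJ)/def2-SVP. At M06-2X/def2-TZVP this step's reaction energy is 17.2 kcal/mol; at ωB97M-V/def2-TZVP it is 21.8 kcal/mol, a shift of +4.6 kcal/mol. For this class (261 counted steps), the median shift is +4.7 kcal/mol and eight of ten fall between +4.4 kcal/mol and +5.0 kcal/mol; this step is among those counted and lies inside that span. With a further step of this class in hand, the reaction energy at ωB97M-V/def2-TZVP is estimated as the one at M06-2X/def2-TZVP plus 4.7 kcal/mol; 0.3 kcal/mol is the margin, as far as that span reaches from the median; that margin is on the change of level alone. This step by the rule: 17.2 kcal/mol plus 4.7 kcal/mol comes to 21.9 kcal/mol; the value computed at ωB97M-V/def2-TZVP is 21.8 kcal/mol, 0.1 kcal/mol away, inside the margin.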